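Let us begin with what the forecaster had in front of it: the structures, the list of bonds that change, the level, the medium and the question. It had no number from the calculation, neither an energy nor a length nor a charge. We put the same things on the board and read them in the same order.

Here is the step: `C[CH:3]([CH:8]=O)[C:5](=O)[C:7](C)(C)C>>C[C:7](C)(C)[CH:8]=O.C[CH:3]=[C:5]=O`. On the left, C3 carries a methyl group, the formyl carbon C8 and the ketone carbon C5, and C5 is bonded to C7, the quaternary carbon of a tert-butyl group. On the right we have an aldehyde, in which C8 is bonded to C7, and a ketene built on C3 and C5. Reading across the arrow, C3-C8 breaks, C7-C5 breaks and C7-C8 forms, while C3-C5 gains double-bond character. These changes link C3, C8, C7 and C5 in a ring of four atoms at the transition state.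

The forecaster reasoned that a four-center shift of this kind would have no favorable orbital arrangement. It concluded that the barrier should stand above the cost of splitting the molecule. The forecaster argued that the three methyl groups on C7 would weaken C7-C5. It argued that the carbonyl of the migrating formyl group would ease the passage of C8. The forecaster judged that both effects would lower the barrier only somewhat. The forecaster pictured C3-C8 as strongly stretched at the transition state. It expected C7-C8 to be longer still. The forecaster assumed that aldehyde and ketene would lie above the starting material. It reasoned that this cost should push the transition state toward the product side. It thought that the old bonds would be largely broken and the new one only partly made. The forecaster concluded that the transition state would be central.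

Now we turn to the calculation, and we fix the convention: barriers are counted from the minimum at the reactant end of the path; unless something else is named they are given in electronic energy, in the gas phase, at B3LYP-D3(BJ)/def2-SVP. Between the ends of the path we find a reaction energy of 20.9 kcal/mol in electronic energy between the minima at the two ends of the path at B3LYP-D3(BJ)/def2-SVP in the gas phase. For the climb, one functional gives a barrier of 87.0 kcal/mol in electronic energy above the minimum at the reactant end of the path at M06-2X/def2-TZVP//B3LYP-D3(BJ)/def2-SVP in the gas phase. Another gives a barrier of 88.2 kcal/mol in electronic energy above the minimum at the reactant end of the path at ωB97M-V/def2-TZVP//B3LYP-D3(BJ)/def2-SVP in the gas phase. The figure we carry forward is a barrier of 84.7 kcal/mol in electronic energy above the minimum at the reactant end of the path at B3LYP-D3(BJ)/def2-SVP in the gas phase. The blind forecast of 56.0 kcal/mol for the barrier in electronic energy above the minimum at the reactant end of the path at B3LYP-D3(BJ)/def2-SVP in the gas phase lies 28.7 kcal/mol under the calculated value.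

The saddle point has a single imaginary frequency of 505i cm-1. We look at its geometry bond by bond. The bond to the tert-butyl carbon goes from C7-C5 at 1.54 Å at the reactant end of the path to C7-C5 at 2.52 Å at the transition state. For the bond to the formyl carbon on C3, the optimised structures have C3-C8 at 1.52 Å at the reactant end of the path and C3-C8 at 1.65 Å at the transition state. The forecast of 2.05 Å for C3-C8 is 0.40 Å longer than the calculated value. The new bond appears with C7-C8 at 1.52 Å at the product end of the path, and the saddle point has C7-C8 at 2.08 Å at the transition state. The forecast of 2.20 Å for C7-C8 is 0.12 Å longer than the calculated value and counts as a hit.

To see how far each bond has come we need one more convention: bond orders are Wiberg bond orders in the IAO basis and charges are IAO charges. The saddle point carries a C7-C8 bond order of 0.47 at the transition state, a C7-C5 bond order of 0.18 and a C3-C8 bond order of 0.73. The bond between the two ketene carbons comes out with a C3-C5 bond order of 1.16. On the board we also note C5 with a charge of 0.38 e at the reactant end of the path and C5 with a charge of 0.51 e at the transition state. Beside it we write C8 with a charge of 0.28 e at the reactant end of the path and C8 with a charge of 0.19 e at the transition state. In the motion across the saddle, C7-C8 makes up 54% of the stretching of the three forming and breaking bonds in the imaginary mode, and C7-C5 makes up 30% of the stretching of the three forming and breaking bonds in the imaginary mode. Bond by bond, C7-C8 has made 49% of its change in bond order at the transition state. Next, C7-C5 has made 81% of its change in bond order. And C3-C8 has made 24% of its change in bond order. The forecaster expected the old bonds to be largely broken, but C3-C8 is less far along than that. Over the whole set, the three forming and breaking bonds have made 51% of their change in bond order on average. The blind forecast that the transition state would be central holds: this is a central transition state.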